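Which bonds change in the step `COC(=O)[C@@H](NC(=O)/[CH:2]=[CH:7]/C1=C(Cl)c2ccccc2CC1)C(C)C.C1[CH:8]=[CH:6][CH:9]=[CH:3]1>>COC(=O)[C@@H](NC(=O)[C@H:2]1[C@H:7](C2=C(Cl)c3ccccc3CC2)[C@@H:8]2C[C@H:3]1[CH:9]=[CH:6]2)C(C)C`, what does the transition state look like, and what is the barrier?

C2 and C7 are the two carbons of the alkene in the substrate, and each carries one hydrogen. C2 bears the amide carbonyl group, and the amide nitrogen sits on a stereocentre that carries a methyl ester group and an isopropyl group. C7 bears a ring carbon, and that ring carbon is double-bonded to the carbon with the chlorine, so a second alkene stands next to the reacting atoms. That ring has six members and is fused to a benzene ring. In the cyclopentadiene, C8-C6 and C9-C3 are the double bonds, C6-C9 is the single bond between them, and a methylene group links C3 to C8.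

Read across to the product, C7-C8 and C2-C3 are the new bonds. C2-C7 becomes a single bond, as do C8-C6 and C9-C3, and C6-C9 turns into a double bond.

In kind, the step is a Diels-Alder reaction.

GFN2-xTB provided the Wiberg bond orders and the charges.

C2 and C7 carry different groups, and this opens several questions. Are the new bonds equally long at the saddle point? What are the bond orders there, for the new bonds and for those of the alkene and the cyclopentadiene? Which molecule gives up electrons to the other?

What is the barrier, and where does the step finish in energy?

The structures and energies are those of OrbMol v2 (a neural network potential). The potential mimics ωB97M-V with def2-TZVPD. Energies and geometries both carry a correction from a small network taught on related steps at the potential's target DFT level.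

C7-C8 in the transition state, 2.13 Å, is shorter than C2-C3, 2.25 Å. Against these stand C7-C8 measuring 1.57 Å at the product end of the path and C2-C3 measuring 1.57 Å at the product end of the path.

The new bonds show a C7-C8 bond order of 0.35 at the saddle and a C2-C3 bond order of 0.30. The alkene of the substrate comes out with a C2-C7 bond order of 1.40. Around the cyclopentadiene, the optimised structure has a C8-C6 bond order of 1.44, a C6-C9 bond order of 1.41 and a C9-C3 bond order of 1.46.

As for the electrons, the cyclopentadiene has given up electron density at the transition state, and the substrate has taken up electron density at the saddle point.

Gas-phase electronic energy is meant, counted from the separated molecules.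

The calculation shows a 14.3 kcal/mol barrier. The step closes with a -23.3 kcal/mol reaction energy, between the separate, relaxed molecules of both sides. The barrier belongs to one starting conformer. The carbonyl group on the alkene lies under the diene (endo), and the other approach is not told here.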